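I start with what is drawn. Here is the 3-cyanophenyl member: `N#Cc1cccc([CH2:5][OH:2])c1.C/[CH:4]=[N:8]/C>>N#Cc1cccc([CH:5]=[O:2])c1.C[CH2:4][NH:8]C`. I read the alcohol carbon C5 first. It carries O2, H5 and the ring, and O2 carries H2. The partner in both members is `C/[CH:4]=[N:8]/C`, with C4 double-bonded to N8.

Now the other member. I swap the ring for a difluoromethyl group, and `[OH:2][CH2:5]C(F)F` goes in while `[O:2]=[CH:5]C(F)F` comes out. The change sits directly on C5, an atom that loses H5. H5 moves to C4 and H2 moves to N8. I fix the bookkeeping: H5-C5 and O2-H2 break, H5-C4 and H2-N8 form, C5-O2 rises to a double bond, and C4-N8 drops to a single bond.

What did the structures promise to someone with no numbers? The forecaster reasoned that C5 would take on positive character as H5 left with the electron pair. It reasoned that the ring would spread that charge into its pi system. It thought the meta cyano group would only mildly dampen this benefit. The forecaster expected the difluoromethyl group to destabilize that charge. It thought conjugation would stabilize the aldehyde with the ring, and it expected the fluorines to destabilize the other aldehyde. The forecaster judged that easier proton transfer in the difluoromethyl member would be the smaller effect. It expected the 3-cyanophenyl member to have the lower barrier, and it guessed a figure for the gap.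

What follows is electronic energy at ωB97M-V/def2-TZVP on geometries from B3LYP-D3(BJ)/def2-SVP in the gas phase wherever nothing else is named, with each barrier counted from the separated molecules. The blind forecast that the 3-cyanophenyl member would have the lower barrier holds: the barrier in electronic energy above the separated molecules at ωB97M-V/def2-TZVP//B3LYP-D3(BJ)/def2-SVP in the gas phase for the difluoromethyl member, 28.2 kcal/mol, is higher than that for the 3-cyanophenyl member, 26.0 kcal/mol. On the size of the gap, the blind forecast of 3.0 kcal/mol for the gap by which the 3-cyanophenyl member would lie below the other, both barriers taken in electronic energy above the separated molecules at ωB97M-V/def2-TZVP//B3LYP-D3(BJ)/def2-SVP in the gas phase, came out 0.8 kcal/mol too large, which counts as a hit. From one member to the other, the barrier in electronic energy above the separated molecules at ωB97M-V/def2-TZVP//B3LYP-D3(BJ)/def2-SVP in the gas phase of the 3-cyanophenyl member lies 2.2 kcal/mol below that of the difluoromethyl member.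

Now I open up the transition states. The charges are IAO charges and the bond orders are of Wiberg's kind, in the IAO basis, at B3LYP-D3(BJ)/def2-SVP. I ask about the bonds to H5 at the changed carbon, then about the atoms around them. The two members are about the same in the share of its change in bond order that H5-C4 has made, the share of its change in bond order that H5-C5 has made, the charge on H5, the charge on O2, the charge on H2, the charge on C4 and the charge on N8, all at the transition state.

Next I turn to H2. The share of its change in bond order that O2-H2 has made at the transition state of the difluoromethyl member, 75%, is larger than that at the transition state of the 3-cyanophenyl member, 66%. On the nitrogen side, the share of its change in bond order that H2-N8 has made at the transition state of the 3-cyanophenyl member, 65%, is smaller than that at the transition state of the difluoromethyl member, 73%.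

I line up the bonds inside each member. O2-H2 and H2-N8 are about equally far along at the transition state of the 3-cyanophenyl member, and at the transition state of the 3-cyanophenyl member, H2-N8 is further along than H5-C4. O2-H2 and H2-N8 are about equally far along at the transition state of the difluoromethyl member, and H2-N8 is further along than H5-C4 at the transition state of the difluoromethyl member. The transition state is central in both members.

I go back to the carbon that bears the group. C5 carries a charge of 0.07 e on C5 at the transition state of the 3-cyanophenyl member, beside a charge of 0.05 e on C5 at the transition state of the difluoromethyl member.

Now I look at where each step ends. The reaction energy in electronic energy between the separate, relaxed molecules of the two sides at ωB97M-V/def2-TZVP//B3LYP-D3(BJ)/def2-SVP in the gas phase for the difluoromethyl member, 5.1 kcal/mol, is higher than that for the 3-cyanophenyl member, -5.0 kcal/mol.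

One pair of numbers remains. The barrier in electronic energy above the separated molecules at B3LYP-D3(BJ)/def2-SVP in the gas phase for the difluoromethyl member, 17.1 kcal/mol, is higher than that for the 3-cyanophenyl member, 15.7 kcal/mol.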